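`N#C[C:1]#[N+:5][O-:8].O=C1CC[CH:2]=[C:7]1Br>>N#C[C:1]1=[N:5][O:8][C@@H:2]2CCC(=O)[C@:7]12Br`

`N#C[C:1]#[N+:5][O-:8].C[C:7]1=[CH:2]CCC1=O>>C[C@:7]12C(=O)CC[C@H:2]1[O:8][N:5]=[C:1]2C#N`

As drawn, from left to right, either reaction is a 1,3-dipolar cycloaddition of a nitrile oxide to an alkene.

Both reactions use the same nitrile oxide, in which C1 carries a cyano group and is triply bonded to N5, while N5, with a formal positive charge, is bonded to O8, with a formal negative charge. The alkene partner in both is a cyclopentenone: a ring of five carbon atoms with a ketone carbonyl and a double bond between C2 and C7, where C7 is the ring neighbour of the carbonyl carbon and C2 bears one hydrogen. Two bonds form, C1-C7 and O8-C2, and none breaks. C7-C2 drops to a single bond, and C1-N5 goes from a triple to a double bond. The one group that is changed stands on C7: a bromine atom in the bromo member, a methyl group in the methyl member. It sits directly on an atom that takes up one of the new bonds. Each product is bicyclic: a new five-membered ring of C1, N5, O8, C2 and C7 shares the C7-C2 bond with the cyclopentanone ring. The cyano group remains on C1, and the formal charges on N5 and O8 are gone.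

The two barriers have one kind of zero: the separated molecules; at 1.0 kcal/mol or less a gap counts as too close to call; every barrier below is an electronic energy at B3LYP-D3(BJ)/def2-SVP; the energies in both media rest on the geometries optimised in the gas phase. In the gas phase, the bromo member has a barrier of 11.5 kcal/mol and the methyl member one of 10.4 kcal/mol: the two lie 1.1 kcal/mol apart, and the methyl member has the lower barrier. In a conductor-like polarizable continuum model of toluene one finds a barrier of 12.1 kcal/mol for the bromo member and of 10.7 kcal/mol for the methyl member, a gap of 1.4 kcal/mol with the methyl member as the lower. The bromo member's barrier moves by +0.6 kcal/mol from the gas phase to the conductor-like model of toluene, the methyl member's by +0.3 kcal/mol; the methyl member's barrier less the bromo member's makes a gap of -1.1 kcal/mol before the change and of -1.4 kcal/mol after, a move of 0.3 kcal/mol. For the 781 pairs counted in this class, which 884 reactions make up, barriers move by 0.9 kcal/mol in the median, gaps by 0.2 kcal/mol, each taken without its sign; in eight of ten pairs the gap moves by 0.4 kcal/mol at most; the order that is called in the gas phase, in 445 pairs, stands in the conductor-like model of toluene in 420, is turned round in none and is too close to call in 25; this pair is one of those counted. As for a further pair of this class, the gap in the conductor-like model of toluene is usually found within 0.4 kcal/mol of the gap in the gas phase; the barriers themselves move at least twice as far: 0.9 kcal/mol in the median against 0.2 kcal/mol; how true the continuum model is lies outside these numbers. This pair's own move of the gap, 0.3 kcal/mol, lies within the 0.4 kcal/mol of eight in ten; and the order stands: the lower barrier is the methyl member's in the gas phase and in the conductor-like model of toluene.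

How often such an estimate holds was counted on some computed cases of the class; for further cases it may hold less often.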